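The bonds to be made and broken can be read from `C[Si](C)(C)O[CH2:6][C:7][O:9]C>>C[Si](C)(C)O/[CH:6]=[CH:7]/[O:9]C`: H6-C7 forms and H6-C6 breaks. As drawn, from left to right, this step is a 1,2-shift of hydrogen in a singlet carbene.

What is the reactant? It is a carbene at C7, which as drawn has two bonds, one to C6 and one to O9, and carries no hydrogen. O9 belongs to a methoxy group. C6 is a methylene carbon: it bears H6, another hydrogen and a trimethylsilyloxy group.

What changes between the two carbons? H6 passes from C6 to C7. C6-C7 rises to a double bond.

What is the product? It is an alkene, with one hydrogen and the methoxy group on C7, and one hydrogen and the trimethylsilyloxy group on C6. The two oxygen groups are drawn trans across C6-C7.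

Electronic energies in the gas phase are used throughout; the geometries come from B3LYP-D3(BJ)/def2-SVP and stay the same at both levels; reaction energies are differences between the reactant and the product, each at its lowest located minimum. The reaction energy of this step is -49.2 kcal/mol at B3LYP-D3(BJ)/def2-SVP, -44.6 kcal/mol at ωB97M-V/def2-TZVP; that is a shift of +4.6 kcal/mol. Over 117 counted steps of this class, shifts run from +2.6 kcal/mol to +5.4 kcal/mol in eight cases of ten, with a median of +3.7 kcal/mol; this step is among those counted and lies inside that span. For a further step of this class, add 3.7 kcal/mol to the value at B3LYP-D3(BJ)/def2-SVP, and the result estimates its reaction energy at ωB97M-V/def2-TZVP, allowing 1.7 kcal/mol, as far as that span reaches from the median; such a margin covers the move from one level to the other and says nothing of the error left at the second. For this step the rule yields -49.2 kcal/mol plus 3.7 kcal/mol, that is -45.5 kcal/mol; at ωB97M-V/def2-TZVP the calculation gives -44.6 kcal/mol, 0.9 kcal/mol away, inside the margin.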